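How high is the barrier of this step, when one saddle point can be quoted with so many different numbers?

Start with the drawing: `c1ccc([N+:11]#[C-:6])nc1.Cl[c:10]1[n:4][n:1][c:8](Cl)[n:9][n:3]1>>Cl[C@@:10]12[C:6](=[N:11]c3ccccn3)[C@@:8](Cl)([N:1]=[N:4]1)[N:9]=[N:3]2`. In the tetrazine `Cl[c:10]1[n:4][n:1][c:8](Cl)[n:9][n:3]1`, C10 and C8 stand across the six-membered ring from each other. Each carries a chlorine and has two ring nitrogens as neighbours. In the isocyanide `[C-:6]#[N+:11]c1ccccn1`, the terminal carbon C6 is bonded only to N11, and N11 carries the pyridine ring. As drawn, C6-C10 and C6-C8 form, so C6 ends up bonded to both ring carbons as a one-atom bridge. N1-N4 rises to a double bond, and so does N3-N9, while C6-N11 drops from a triple to a double bond.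

As drawn, from left to right, this step is a [4+1] cycloaddition of an isocyanide to a 1,2,4,5-tetrazine.

The forecaster reasoned that the two chlorines would make C10 and C8 strongly electron poor. It thought C6 would readily donate its lone pair into that ring. It assumed that disrupting the ring would be cheap. The forecaster concluded that the approach of C6 should cost relatively little. For the whole step, the forecaster argued that the two new carbon-carbon bonds would outweigh the cost of the cage and the lost ring stabilization, so the step should run clearly downhill.

Now for a reference number. Unless something else is named, barriers are counted from the separated molecules and given in electronic energy, in the gas phase, at ωB97M-V/def2-TZVP//B3LYP-D3(BJ)/def2-SVP. On that footing, the calculation finds a barrier of 14.4 kcal/mol at ωB97M-V/def2-TZVP//B3LYP-D3(BJ)/def2-SVP in the gas phase, in electronic energy, above the separated molecules. The blind forecast of 14.0 kcal/mol for the barrier in electronic energy above the separated molecules at ωB97M-V/def2-TZVP//B3LYP-D3(BJ)/def2-SVP in the gas phase turned out 0.4 kcal/mol too low, which counts as a hit.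

Next, change the kind of energy. With the zero-point term included, the saddle point has a barrier of 15.2 kcal/mol at ωB97M-V/def2-TZVP//B3LYP-D3(BJ)/def2-SVP in the gas phase, in electronic energy with zero-point energy, above the separated molecules. The enthalpy of activation is the enthalpy difference between the saddle point and its starting point, which adds zero-point and thermal energy and the pressure-volume term to the electronic energy. For that quantity, the computed value is a barrier of 14.9 kcal/mol at ωB97M-V/def2-TZVP//B3LYP-D3(BJ)/def2-SVP in the gas phase, in enthalpy, above the separated molecules. Free energy comes next, with a barrier of 25.8 kcal/mol at ωB97M-V/def2-TZVP//B3LYP-D3(BJ)/def2-SVP in the gas phase, in free energy (harmonic, 1 atm), above the separated molecules. Treating the low modes after Grimme brings a barrier of 27.7 kcal/mol at ωB97M-V/def2-TZVP//B3LYP-D3(BJ)/def2-SVP in the gas phase, in free energy (low modes after Grimme, 1 atm), above the separated molecules. The molar standard state gives a barrier of 23.9 kcal/mol at ωB97M-V/def2-TZVP//B3LYP-D3(BJ)/def2-SVP in the gas phase, in free energy (harmonic, 1 M), above the separated molecules. With the Grimme treatment, that standard state gives a barrier of 25.8 kcal/mol at ωB97M-V/def2-TZVP//B3LYP-D3(BJ)/def2-SVP in the gas phase, in free energy (low modes after Grimme, 1 M), above the separated molecules.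

Then there is the starting point. For the same saddle point, the calculation also has a barrier of 19.7 kcal/mol at ωB97M-V/def2-TZVP//B3LYP-D3(BJ)/def2-SVP in the gas phase, in electronic energy, above the complex of the two partners. In free energy, this count yields a barrier of 23.9 kcal/mol at ωB97M-V/def2-TZVP//B3LYP-D3(BJ)/def2-SVP in the gas phase, in free energy (harmonic, 1 M), above the complex of the two partners.

Last comes where the step leads. The two sides differ by a -8.5 kcal/mol reaction energy at ωB97M-V/def2-TZVP//B3LYP-D3(BJ)/def2-SVP in the gas phase, in electronic energy, between the separate, relaxed molecules of the two sides. The blind forecast of -26.0 kcal/mol for the reaction energy in electronic energy between the separate, relaxed molecules of the two sides at ωB97M-V/def2-TZVP//B3LYP-D3(BJ)/def2-SVP in the gas phase turned out 17.5 kcal/mol too low. The path itself shows a -3.1 kcal/mol reaction energy at ωB97M-V/def2-TZVP//B3LYP-D3(BJ)/def2-SVP in the gas phase, in electronic energy, between the minima at the two ends of the path. It also shows a -0.5 kcal/mol reaction energy at B3LYP-D3(BJ)/def2-SVP in the gas phase, in electronic energy, between the minima at the two ends of the path.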